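Start with the reactant as drawn, `C/C(=[C-:1]\O)[N+:2](C)(N)[CH3:3]`, every bond still in place. N2 is a nitrogen with four substituents and a formal positive charge: it carries two methyl groups, an amino group and the alkene carbon. One of those methyl groups is C3. The neighbouring alkene carbon, C1, bears a hydroxyl group and a formal negative charge, and it has an open position. So plus and minus sit two atoms apart, with one alkene carbon between them.

The product is `C/C(=[C:1](\O)[CH3:3])[N:2](C)N`. Both formal charges are gone. The methyl group C3 now sits on C1, and N2 is a neutral nitrogen with three substituents. Only two bonds are involved. C3-N2 breaks. C3-C1 forms. The atoms that take part, C1, the alkene carbon between, N2 and C3, make a ring of four atoms at the transition state.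

What does a chemist want to know about a methyl shift like this? How high is the barrier? Where on the way does the top lie? And how do the lengths of the two bonds to C3 look at chosen points between the two ends?

Some conventions are needed to read what comes next. For the bonding, the bond orders are of Wiberg's kind, in the IAO basis and the charges are IAO charges. For the energetics, energies are given in electronic energy at B3LYP-D3(BJ)/def2-SVP in the gas phase, unless something else is named, and a barrier is counted from the minimum at the reactant end of the path.

Now walk along the path. The thing to watch is the methyl carbon C3 and its two distances, one to N2 and one to C1. On the way up, at 26% of the stretch of the path in which the bonds change the electronic energy at B3LYP-D3(BJ)/def2-SVP in the gas phase is 30.0 kcal/mol above the minimum at the reactant end of the path, with C3-C1 at 2.39 Å (bond order 0.22), C3-N2 at 1.83 Å (0.69).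

Next, the top itself. As for its place, the transition state lies at 43% of the stretch of the path in which the bonds change. The calculation also grades this: judged by how far the bond changes have come, the transition state is central. The calculation gives a barrier of 35.5 kcal/mol in electronic energy above the minimum at the reactant end of the path at B3LYP-D3(BJ)/def2-SVP in the gas phase. On the same geometries a second method gives a barrier of 42.0 kcal/mol in electronic energy above the minimum at the reactant end of the path at ωB97M-V/def2-TZVP//B3LYP-D3(BJ)/def2-SVP in the gas phase.

How are the two bond changes spread over the path? For the bond to nitrogen, C3-N2 reaches half of its change at 40% of the stretch of the path in which the bonds change. For the bond to carbon, C3-C1 reaches half of its change at 49% of that stretch. On the overall form, the path has a single stage.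

What remains is the far side of the hill. Look again at C3, and at what is left between it and N2 near the product end: at 98% of the stretch of the path in which the bonds change the electronic energy at B3LYP-D3(BJ)/def2-SVP in the gas phase is -10.2 kcal/mol above the minimum at the reactant end of the path, with C3-C1 at 1.84 Å (bond order 0.93), C3-N2 at 2.44 Å (0.02).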